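`[N-:9]=[N+:3]=[O:2].CN(C)C(=O)[CH:1]=[CH2:4]>>CN(C)C(=O)[C@H:1]1[O:2][N:3]=[N:9][CH2:4]1`

`[N-:9]=[N+:3]=[O:2].CC(C)(C)[CH:1]=[CH2:4]>>CC(C)(C)[C@H:1]1[O:2][N:3]=[N:9][CH2:4]1`

The pair shown is made of two reactions of a single class: each time, from left to right as drawn, a 1,3-dipolar cycloaddition of nitrous oxide to an alkene.

Same in both: the left-hand side is two molecules, nitrous oxide with its chain N9, N3, O2, and an alkene with a double bond between C1 and C4, C4 being a methylene end. The right-hand side is one molecule, a ring of five atoms running C1, O2, N3, N9, C4 and back to C1. The ring has two bonds that the left-hand side has not: O2-C1 forms, and N9-C4 forms. No pair of labelled atoms bonded on the left ends up unbonded on the right. C1-C4 drops to a single bond, and O2-N3 drops to a single bond. The formal minus on N9 and the formal plus on N3 are gone in the ring.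

The one changed group stands on C1. In the dimethylcarbamoyl member, C1 carries the dimethylcarbamoyl group, attached through its carbonyl carbon. In the tert-butyl member, C1 carries the tert-butyl group, attached through its quaternary carbon. On each side the group sits directly on an atom whose bonds change: on the left on an alkene carbon, on the right on the ring carbon bonded to O2.

Right-hand side less left-hand side, taken between the separate, relaxed molecules of the two sides: that is either member's reaction energy; the four reaction energies are electronic energies, computed at B3LYP-D3(BJ)/def2-SVP; the four numbers rest on the structures optimised in the gas phase; reaction energies are ranked with their signs, the more negative being the lower, and not ranked at 1.0 kcal/mol or less apart.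

The dimethylcarbamoyl member has a reaction energy of -8.7 kcal/mol in the gas phase, the tert-butyl member one of -10.6 kcal/mol: the tert-butyl member is lower in reaction energy by 1.9 kcal/mol.

In a conductor-like polarizable continuum model of acetonitrile the dimethylcarbamoyl member shows a reaction energy of -9.0 kcal/mol, the tert-butyl member one of -13.4 kcal/mol: a difference of 4.4 kcal/mol, and the tert-butyl member lies lower.

The difference, the tert-butyl member's reaction energy less the dimethylcarbamoyl member's, is itself a reaction energy: that of a formal exchange, the tert-butyl member's reaction run forwards and the dimethylcarbamoyl member's run backwards.

The shifts from the gas phase to the conductor-like model of acetonitrile are -0.3 kcal/mol (the dimethylcarbamoyl member) and -2.8 kcal/mol (the tert-butyl member): the difference goes from -1.9 kcal/mol to -4.4 kcal/mol, a change of 2.5 kcal/mol.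

The count for this class covers 242 pairs built from 211 reactions: by size, reaction energies shift by 1.8 kcal/mol in the median and differences change by 0.6 kcal/mol; eight in ten differences change by no more than 1.3 kcal/mol; of 177 pairs with a lower member in the gas phase, that member is still the lower in the conductor-like model of acetonitrile in 161, the other one in 1, and the call is too close in 15; this pair is one of the pairs counted for the class.

On a further pair from this class, the difference in the gas phase serves as the estimate in the conductor-like model of acetonitrile, to within 1.3 kcal/mol eight times out of ten; the lower member stays the lower in 161 of 177 pairs that can be ranked; for a single reaction energy the median shift is 1.8 kcal/mol: at least twice a difference's 0.6 kcal/mol; whether the continuum model is right in itself, these counts do not say.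

This pair: a change of 2.5 kcal/mol in the difference, outside the 1.3 kcal/mol that covers eight pairs in ten; the ranking is the same both times: the tert-butyl member lies lower in the gas phase and in the conductor-like model of acetonitrile.

How often such an estimate holds was counted on some computed cases of the class; for further cases it may hold less often.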